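The question is how the barriers of the two paths from `O=C=CF` and `O=CC(F)F`, one to the trans lactone and one to the cis lactone, compare.

In `O=[C:4]=[CH:8]F`, C4 is the carbon double-bonded to the ketene oxygen and to C8, and C8 carries one fluorine and one hydrogen. In `FC(F)[CH:7]=[O:3]`, the aldehyde carbon C7 carries the difluoromethyl group and one hydrogen, and it is double-bonded to O3. Both paths start from the same two molecules and change the same bonds. C8-C7 forms and C4-O3 forms, while C8-C4 drops to a single bond and C7-O3 drops to a single bond. Each product is a four-membered lactone. In it, C4 becomes the carbonyl carbon, O3 the ring oxygen, and C7 and C8 the two stereocentres. The fork therefore lies in the relative configuration of C7 and C8 alone. The trans lactone path is `O=[C:4]=[CH:8]F.FC(F)[CH:7]=[O:3]>>O=[C:4]1[C@H:8](F)[C@@H:7](C(F)F)[O:3]1`, and the cis lactone path is `O=[C:4]=[CH:8]F.FC(F)[CH:7]=[O:3]>>O=[C:4]1[C@H:8](F)[C@H:7](C(F)F)[O:3]1`. In the trans lactone `O=[C:4]1[O:3][C@H:7](C(F)F)[C@H:8]1F`, the fluorine on C8 and the difluoromethyl group on C7 stand on opposite sides of the ring. In the cis lactone `O=C1O[C@@H](C(F)F)[C@H]1F`, they stand on the same side.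

The forecaster thought that the ketene terminus would turn its smaller end toward the aldehyde substituent. The forecaster reasoned that a single fluorine would be a very small group and would pass the difluoromethyl group at a slight penalty. It argued that ring closure would tend to bring an electronegative group on C8 to the same side as the group on C7. It reasoned that a weak attraction between the fluorine and the polarized hydrogen of the difluoromethyl group could stabilize that arrangement. The forecaster expected that the cis lactone path would have the lower barrier and that the trans lactone path would lag.

Unless something else is named, an energy here is an electronic energy at ωB97M-V/def2-TZVP on geometries from B3LYP-D3(BJ)/def2-SVP in the gas phase, and a barrier is counted from the separated molecules. Turning to the two barriers, the blind forecast that the cis lactone path would have the lower barrier does not hold: the barrier in electronic energy above the separated molecules at ωB97M-V/def2-TZVP//B3LYP-D3(BJ)/def2-SVP in the gas phase on the trans lactone path, 11.3 kcal/mol, and that on the cis lactone path, 12.3 kcal/mol, are about the same.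

Each path now goes to its saddle point. The trans lactone path reaches a transition state with lengths of 2.26 Å for C8-C7 and 2.00 Å for C4-O3 at the transition state of the trans lactone path. The cis lactone path reaches one with lengths of 2.31 Å for C8-C7 and 1.97 Å for C4-O3 at the transition state of the cis lactone path.

Set against each other, the barrier in electronic energy above the separated molecules at ωB97M-V/def2-TZVP//B3LYP-D3(BJ)/def2-SVP in the gas phase of the cis lactone path and that of the trans lactone path lie 0.9 kcal/mol apart, which counts as about the same. The trans lactone path and the cis lactone path lie too close to name a winner.

What remains is to set the two transition states side by side. Bond orders are Wiberg bond orders in the IAO basis, at B3LYP-D3(BJ)/def2-SVP. As to where the saddle points lie on the paths, the transition state is early in both paths. C8-C7 and C4-O3 are about equally far along at the transition state of the trans lactone path, and C4-O3 and C8-C7 are about equally far along at the transition state of the cis lactone path. The two paths are about the same in the share of its change in bond order that C8-C7 has made and the share of its change in bond order that C4-O3 has made, all at the transition state. For the new carbon-carbon bond, C8-C7 at the transition state of the trans lactone path, 2.26 Å, is shorter than that bond at the transition state of the cis lactone path, 2.31 Å.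

Now the products: the reaction energy in electronic energy between the separate, relaxed molecules of the two sides at ωB97M-V/def2-TZVP//B3LYP-D3(BJ)/def2-SVP in the gas phase on the trans lactone path, -48.6 kcal/mol, is lower than that on the cis lactone path, -47.5 kcal/mol.

For the two barriers at the level of the geometries, the barrier in electronic energy above the separated molecules at B3LYP-D3(BJ)/def2-SVP in the gas phase on the trans lactone path, 7.1 kcal/mol, is lower than that on the cis lactone path, 8.2 kcal/mol.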